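Notes for myself, so I can walk this one through again from the drawing alone.

Start at the reactant end of the path, with the ring intact: `CC[c:1]1[n:7][n:9][n:5](-c2ccccc2)[n:2]1`. The ring is five-membered, with four nitrogens and one carbon. Going round it by label: C1 is bonded to N7, N7 to N9, N9 to N5, N5 to N2, and N2 back to C1. C1 carries the ethyl group and N5 carries the phenyl ring, so N2 is the one ring atom between them on the short way round.

The whole step as drawn: `CC[c:1]1[n:7][n:9][n:5](-c2ccccc2)[n:2]1>>CC[C:1]#[N+:2][N-:5]c1ccccc1.[N:7]#[N:9]`. The step drawn here, read from left to right, is a loss of dinitrogen from a 2,5-disubstituted tetrazole to a nitrile imine.

Two ring bonds break, C1-N7 and N5-N9. Cutting both frees N7 and N9 as a pair, still bonded to each other, and that pair is `[N:7]#[N:9]`, with N9-N7 drawn as a triple bond. The other three ring atoms stay in one chain, C1, N2, N5, and they keep the ethyl group and the phenyl ring: `CC[C:1]#[N+:2][N-:5]c1ccccc1`. That species is drawn with a triple bond at C1-N2, a formal plus on N2 and a formal minus on N5. No pair of atoms that starts apart ends up bonded.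

From here on, energies are given in electronic energy at B3LYP-D3(BJ)/def2-SVP in the gas phase, unless something else is named, and a barrier is counted from the minimum at the reactant end of the path. Also, the charges are IAO charges and the bond orders are of Wiberg's kind, in the IAO basis.

The atoms to look at along the path are C1, N7, N5 and N9. 25% into the stretch of the path in which the bonds change, the electronic energy at B3LYP-D3(BJ)/def2-SVP in the gas phase stands at 27.0 kcal/mol above the minimum at the reactant end of the path; C1-N7 is 1.40 Å long (bond order 1.14), N5-N9 is 1.82 Å long (0.73).

Do C1-N7 and N5-N9 change together or one after the other? Along the path C1-N7 lags behind N5-N9. Bond by bond, N5-N9 reaches half of its change at 31% of the stretch of the path in which the bonds change, and C1-N7 reaches half of its change at 55% of that stretch. Along the path the bonds change in one stage.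

Where does the transition state lie? The transition state comes at 60% of the stretch of the path in which the bonds change. The two breaking bonds have made 68% of their change in bond order at the transition state, on average: by that measure (under 40% early, over 60% late) it is late; where it lies on the way, in per cent of the stretch, is another measure.

How high is it? The calculation gives a 38.8 kcal/mol barrier in electronic energy above the minimum at the reactant end of the path at B3LYP-D3(BJ)/def2-SVP in the gas phase. Right beside it stands a 46.5 kcal/mol barrier in electronic energy above the minimum at the reactant end of the path at ωB97M-V/def2-TZVP//B3LYP-D3(BJ)/def2-SVP in the gas phase.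

On the other side of the saddle point, C1-N7 and N5-N9 are again the bonds to look at. 97% into the stretch of the path in which the bonds change, the electronic energy at B3LYP-D3(BJ)/def2-SVP in the gas phase stands at 26.8 kcal/mol above the minimum at the reactant end of the path; C1-N7 is 2.40 Å long (bond order 0.08), N5-N9 is 2.48 Å long (0.08). At 97% of that stretch the path is not yet at its end: the energy there lies 8.4 kcal/mol above the minimum at the product end of the path. The step comes with a reaction energy in electronic energy between the minima at the two ends of the path at B3LYP-D3(BJ)/def2-SVP in the gas phase that comes to 18.4 kcal/mol.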